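`CC(C)/[N:1]=[C:7](\C)[N-:8][N+:2]#[C:4]c1cc(F)cc(F)c1`

An isopropyl group sits on N1, a methyl group on C7 and a phenyl ring with two fluorine atoms on C4 in the step `CC(C)/[N:1]=[C:7](\C)[N-:8][N+:2]#[C:4]c1cc(F)cc(F)c1>>CC(C)[n:1]1[c:7](C)[n:8][n:2][c:4]1-c1cc(F)cc(F)c1`. The step drawn here, read from left to right, is a ring closure of an N-imidoyl nitrile imine to a 4H-1,2,4-triazole. Both fluorine atoms stand meta to the ring carbon bonded to C4. In the reactant, N1 is joined to C7 by a double bond, C7 is bonded to N8, and N8 is bonded to N2, which has a triple bond to C4. N8 carries a formal negative charge and N2 a formal positive charge, and the molecule as a whole is neutral. The atoms N1, C7, N8, N2 and C4 make an open chain, with N1 and C4 at its two ends. One bond is new: C4-N1 forms and joins those two ends. Reading the product in one of its alternating-bond drawings, C7-N1 drops to a single bond, N8-C7 rises to a double bond, and C4-N2 goes from a triple to a double bond. Both formal charges are gone from the product `C[c:7]1[n:8][n:2][c:4](-c2cc(F)cc(F)c2)[n:1]1C(C)C`. It holds a new ring of five atoms. N1 now bears the isopropyl group and bonds to two ring carbons, and C4 bears the phenyl ring and bonds to two ring nitrogens. Both barriers are electronic energies in the gas phase, counted from the reactant at its lowest located minimum, on geometries from B3LYP-D3(BJ)/def2-SVP. From B3LYP/def2-SVP to B3LYP-D3(BJ)/def2-SVP this step's barrier goes from 6.3 kcal/mol to 4.1 kcal/mol: by -2.2 kcal/mol. The moves of 65 steps computed alike in its class have the median -1.5 kcal/mol; between -1.7 kcal/mol and -1.1 kcal/mol fall eight of ten moves: this step lies under the lower end of that span. Take what B3LYP/def2-SVP gives for the barrier of a next step computed alike, add the class's median, and the result estimates the B3LYP-D3(BJ)/def2-SVP barrier within an allowance of 0.4 kcal/mol: it held in eight of ten or more of these steps. Left as they are, this step's two barriers are 2.2 kcal/mol apart; the class's median added gives a sum of 4.8 kcal/mol, 0.7 kcal/mol away: outside the allowance. None of the 65 steps counted is this step.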